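On seeing `CC(N)(O)[CH:5](O)[OH:9]` next to `C=C`, the forecaster thought of a double hydrogen transfer to the alkene within one closed ring of six atoms. The forecaster pictured H5 going over with hydride character, and it thought H9 would go over as a proton.

What the drawn structures say, for my own bookkeeping. The whole step is `[CH2:7]=[CH2:8].CC(N)(O)[CH:5](O)[OH:9]>>[CH3:7][CH3:8].CC(N)(O)[C:5](O)=[O:9]`. C5 carries H5, one spectator hydroxyl group, and O9, which carries H9. Between the reactant and the product pictures, C8-H5 forms and C7-H9 forms, while C5-H5 breaks and O9-H9 breaks. C5-O9 rises to a double bond, and C8-C7 drops to a single bond. The ring of reacting atoms is C7, C8, H5, C5, O9 and H9. The products are `CC` and `CC(N)(O)[C:5](=[O:9])O`. The carbon next to C5, with its methyl, amino and hydroxyl groups, is drawn the same on both sides.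

Now the reasoning behind the guesses. The forecaster reasoned that the alkene has nothing on it to help it accept the hydrogens. It reasoned also that two strong bonds would have to be partly broken, so the barrier was expected to stay high in spite of the driving force it saw in the products. On the geometry, the forecaster argued that the polar bond from oxygen to hydrogen should stretch easily, while the bond from C5 to its hydrogen was mistakenly thought to be stiffer; by force constant, the O-H bond is the stiffer of the two. The forecaster therefore expected O9-H9 to be stretched but not broken, and it expected C8-H5 to be long and only partly made. For the overall position, the forecaster judged that the saddle point should sit about equally distant from both sides.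

Then the saddle point itself. The calculation gives 1.47 Å for C8-H5 and 1.35 Å for C7-H9 and 1.24 Å for C5-H5 and 1.25 Å for O9-H9 at the transition state. A note on terms before going on: by bond order is meant the Wiberg bond order in the IAO basis, by charge the IAO charge, at B3LYP-D3(BJ)/def2-SVP on the data set's geometries. For the two new bonds to the alkene carbons, the bond order of C7-H9 at the transition state, 0.45, is larger than that of C8-H5, 0.36. For the two bonds that are given up, the bond order of O9-H9 at the transition state, 0.43, is smaller than that of C5-H5, 0.58. The skeleton of the ring shows a C5-O9 bond order of 1.24 at the transition state and a C8-C7 bond order of 1.39. On how far each hydrogen's old bond has changed: C5-H5 has made 38% of its change in bond order, and O9-H9 has made 50% of its change in bond order. On the new bonds: C8-H5 has made 37% of its change in bond order, and C7-H9 has made 47% of its change in bond order. For the pair of bonds that share H9, O9-H9 and C7-H9 are about equally far along at the transition state. Over the ring as a whole, on average the four forming and breaking bonds stand at 43% of their change in bond order at the transition state, and the calculation gives a synchronicity of 0.91 at the transition state. The charges on the two hydrogens come out as 0.11 e on H5 at the transition state and 0.25 e on H9.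

Energies next, with the convention noted once: barriers are counted from the separate reactants, each as the data set optimised it on its own; unless something else is named they are given in electronic energy, in the gas phase, at B3LYP-D3/TZVP. Bond orders and charges are ours, at B3LYP-D3(BJ)/def2-SVP on the geometries of the RGD1 data set; the energies are that set's own, at B3LYP-D3/TZVP; the set assigned the saddle point to this reaction with a trained classifier, and it reports no path followed from it at a DFT level. The calculation gives a 29.1 kcal/mol barrier in electronic energy at B3LYP-D3/TZVP in the gas phase (above the separate reactants, each as the data set optimised it on its own). Between the two sides it gives a -27.9 kcal/mol reaction energy in electronic energy at B3LYP-D3/TZVP in the gas phase (between the molecules of the two sides, each as the data set optimised it on its own). For the back reaction it gives a reverse barrier of 57.0 kcal/mol in electronic energy at B3LYP-D3/TZVP in the gas phase (above the separate products, each as the data set optimised it on its own).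

The verdicts, item by item. On the barrier: the blind forecast of 40.0 kcal/mol for the barrier in electronic energy at B3LYP-D3/TZVP in the gas phase (above the separate reactants, each as the data set optimised it on its own) was 10.9 kcal/mol too high. On the new bond from H5 to the alkene: the blind forecast of 1.50 Å for C8-H5 at the transition state was 0.03 Å too long, which counts as a hit. On the bond from oxygen to H9: the forecast of 1.25 Å for O9-H9 was exactly right, which counts as a hit. On the position of the saddle point: the blind forecast that the transition state would be central holds: the saddle point is central. A second calculation, at the more reliable ωB97M-V/def2-TZVP//B3LYP-D3(BJ)/def2-SVP and with each molecule at its lowest located minimum, gives this step a forward barrier of 36.5 kcal/mol.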